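Two bonds have to be broken in `C[C@@H:2]1[CH:5]=[C:9](C2OCCO2)[CH2:8][S:1]1(=O)=O>>C/[CH:2]=[CH:5]\[C:9](C1OCCO1)=[CH2:8].O=[S:1]=O`, C2-S1 and C8-S1, which tie S1 to the ring carbons, and no bond has to be made between atoms that start apart. The reactant is a cyclic sulfone: a five-membered ring of one sulfur and four carbons, with two oxygens on the sulfur and one carbon-carbon double bond in the ring. On one side of S1 stands C2, a stereogenic carbon bearing a methyl group and one hydrogen; on the other stands C8, a methylene carbon. C5 bears one hydrogen and is double-bonded to C9. C9 is joined to C8 and carries a dioxolane ring, attached through the carbon between that ring's two oxygens. As S1 leaves with its two oxygens as sulfur dioxide, C2-C5 rises to a double bond, C9-C8 rises to a double bond, and C5-C9 drops to a single bond. The organic product is an open-chain diene, in which C8 is a methylene end and C2 is a doubly bonded carbon bearing the methyl group, with its new double bond drawn in the (Z) form.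

We have computed 35 reactions of this reaction's class ourselves and counted them into a card (a summary in numbers, counted over reactions of one class); as drawn, each of them is a cheletropic loss of sulfur dioxide from a 3-sulfolene to a diene; they all start from a 3-sulfolene with a methyl group on a saturated ring carbon and a group on a double-bond carbon; the card takes, of each reaction, the path that forms the new stereogenic double bond in the (Z) form. From member to member of the card the group on the double-bond carbon farther from the methyl group changes; as drawn they differ in nothing else. The level is ωB97M-V/def2-TZVP//B3LYP-D3(BJ)/def2-SVP in the gas phase, the energies are electronic, and a barrier counts from the minimum at the reactant end of the path. Half of the card's barriers lie under 37.7 kcal/mol, half over it; the middle eight tenths reach from 36.5 kcal/mol to 39.0 kcal/mol. For a member left out, the estimate by the others' median lies 0.9 kcal/mol from its calculated barrier on the mean; it comes within two kcal/mol for 94% of the members. Made without this reaction, the estimate is 37.7 kcal/mol. 36.5 kcal/mol is the barrier from this reaction's own calculation. Of the card's barriers eight in ten fill a range, and this one lies at its lower edge, within 0.1 kcal/mol of that end. 1.2 kcal/mol too high: so the estimate came out, a miss larger than the card's mean error of 0.9 kcal/mol. The card tells the two breaking bonds by their length: in each of its reactions the shorter one and the longer one; at the saddle point, the shorter breaking bond (C8-S1 here) spans 2.16 Å to 2.30 Å over the card's middle eight tenths, is estimated at 2.24 Å and calculated at 2.26 Å; the longer breaking bond (C2-S1 here) spans 2.42 Å to 2.52 Å over the card's middle eight tenths, is estimated at 2.47 Å and calculated at 2.45 Å.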